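How long is the breaking ring bond at the saddle point of this step? Let us put the whole thing on the board: `Fc1cccc([C@@H:5]2[CH2:4][CH:8]=[N:3]2)c1>>Fc1cccc(/[CH:5]=[N:3]\[CH:8]=[CH2:4])c1`. The step drawn here, read from left to right, is a four-electron ring opening of a 1-azetine.

We start with the left-hand side. The ring has four members: C5, C4, C8 and N3. C5 carries one hydrogen and the fluorophenyl group, with the fluorine meta to the bond to C5. C4 is a methylene, and C8 carries one hydrogen and is doubly bonded to N3. On the right-hand side the ring is gone, and we read an open chain: the aryl group on C5, C5 doubly bonded to N3, N3 singly bonded to C8, and C8 doubly bonded to a terminal C4.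

Now we go through the bond changes. C4-C5 breaks. C4-C8 rises to a double bond, and so does N3-C5. C8-N3 drops to a single bond. That leaves us with four bonds to watch and several open questions. How far does the breaking bond stretch? How far has each of the others come at the top? Do the two carbons that part company take on charge? How high is the climb, and where does the step end?

Let us fix our terms for the bonds and charges. The bond orders are of Wiberg's kind, in the IAO basis and the charges are IAO charges, at B3LYP-D3(BJ)/def2-SVP.

The calculation takes the ring bond from a C4-C5 distance of 1.57 Å at the reactant end of the path to a C4-C5 distance of 2.16 Å at the transition state. Counted in bond order, C4-C5 has made 47% of its change in bond order. And the three bonds that change order? The same structure carries C4-C8 with a bond order of 1.32, N3-C5 with a bond order of 1.30 and C8-N3 with a bond order of 1.61.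

Where does that place the saddle point between the two ends? This is a central transition state. Does the path pause anywhere on the way? The path runs in one stage.

Next we look at the two carbons that part company. The methylene end has a charge of -0.29 e on C4 at the reactant end of the path and a charge of -0.34 e on C4 at the transition state. The carbon bearing the aryl group has a charge of 0.01 e on C5 at the reactant end of the path and a charge of 0.05 e on C5 at the transition state.

Now for the height of the climb. What follows is free energy (harmonic, 1 M) at ωB97M-V/def2-TZVP on geometries from B3LYP-D3(BJ)/def2-SVP in the gas phase wherever nothing else is named, with each barrier counted from the minimum at the reactant end of the path. On the geometries optimised at B3LYP-D3(BJ)/def2-SVP, the saddle point's and those of the minima on both sides, the barrier in free energy (harmonic, 1 M) above the minimum at the reactant end of the path in the gas phase comes to 33.2 kcal/mol at B3LYP-D3(BJ)/def2-SVP, 37.4 kcal/mol at M06-2X/6-311+G(d,p), 38.8 kcal/mol at ωB97X-D/6-311+G(d,p), 38.5 kcal/mol at ωB97X-D/def2-TZVP and 37.7 kcal/mol at ωB97M-V/def2-TZVP.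

What does a continuum of acetonitrile do to the climb? Going from the gas phase to the SMD (solvation model based on density) continuum model of acetonitrile at B3LYP-D3(BJ)/def2-SVP, in electronic energy, raises the barrier, counted from the reactant at its lowest located minimum, by 1.1 kcal/mol.

Where does the step end? The open chain comes in with a reaction energy of -2.9 kcal/mol in free energy (harmonic, 1 M) between the minima at the two ends of the path at ωB97M-V/def2-TZVP//B3LYP-D3(BJ)/def2-SVP in the gas phase.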